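`N#C[C:9]1=[C:3](C#N)[C@:2]2(c3cc(F)cc(F)c3)[CH:7]=[CH:5][C@H:1]1[CH2:6][CH2:10]2`

C2-C10 and C1-C6 are the two bonds that have to break in this step, and no bond has to form between atoms that are apart in the reactant: `N#C[C:9]1=[C:3](C#N)[C@:2]2(c3cc(F)cc(F)c3)[CH:7]=[CH:5][C@H:1]1[CH2:6][CH2:10]2>>N#C[c:9]1[c:3](C#N)[c:2](-c2cc(F)cc(F)c2)[cH:7][cH:5][cH:1]1.[CH2:6]=[CH2:10]`.

As drawn, from left to right, this step is a retro-Diels-Alder loss of an alkene from a bicyclooctadiene to an arene.

What is the reactant? It is the bicyclic molecule `N#C[C:9]1=[C:3](C#N)[C@:2]2(c3cc(F)cc(F)c3)[CH:7]=[CH:5][C@H:1]1[CH2:6][CH2:10]2`, in which C1 and C2 are joined by three bridges of two carbons each: C9 and C3, C5 and C7, C6 and C10. Any two of the bridges close a six-membered ring.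

What sits at the reacting atoms? C2 carries a phenyl ring with a fluorine atom at both meta positions, and C1 carries one hydrogen. C6 and C10 are methylene carbons. C3 and C9 each carry a cyano group.

What stands on the product side? There are two molecules. The arene `N#C[c:9]1[cH:1][cH:5][cH:7][c:2](-c2cc(F)cc(F)c2)[c:3]1C#N` has the six ring atoms C1, C2, C3, C5, C7 and C9, with one hydrogen on each of C1, C5 and C7, and its two rings are joined by a single bond at C2. Ethene `[CH2:6]=[CH2:10]` consists of C6 and C10 with their hydrogens.

What becomes of the bonds that remain? C6-C10 rises to a double bond. C2-C3, C2-C7, C9-C1 and C1-C5, drawn single in the reactant, gain double-bond character. C3-C9 and C5-C7, drawn double in the reactant, are bonds of the benzene ring on the product side.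

Reaction energies are differences between the separate, relaxed molecules of the two sides; electronic energies in the gas phase are used throughout; both levels are run on one set of geometries, from B3LYP-D3(BJ)/def2-SVP.

At M06-2X/def2-TZVP this step's reaction energy is 0.3 kcal/mol; at ωB97M-V/def2-TZVP it is 3.9 kcal/mol: the reaction energy shifts by +3.6 kcal/mol.

Within the class, over 149 counted steps, shifts run from +2.9 kcal/mol to +3.8 kcal/mol in eight cases of ten, with a median of +3.3 kcal/mol; among those counted, this step lies inside that span.

Given a further step of the class, the reaction energy at ωB97M-V/def2-TZVP is estimated as the one at M06-2X/def2-TZVP plus 3.3 kcal/mol, usually to within 0.5 kcal/mol (how far that span reaches from its median); that margin is on the change of level alone.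

This step by the rule: 0.3 kcal/mol plus 3.3 kcal/mol comes to 3.6 kcal/mol, where ωB97M-V/def2-TZVP gives 3.9 kcal/mol, a gap of 0.3 kcal/mol, inside the margin.

How often such an estimate holds was counted on some computed cases of the class; for further cases it may hold less often.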